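What sits on the reacting atoms? In `[CH:6](=[N:4]\C1CC1)/[O:7][c:1]1ccccc1` a phenyl ring is joined through its carbon C1 to O7. O7 is bonded to C6, which carries one hydrogen, and C6 is double-bonded to N4. N4 bears a cyclopropyl group. In `Fc1ccccc1/[N:4]=[CH:6]/[O:7][c:1]1ccccc1` the chain is the same, and N4 bears a 2-fluorophenyl group instead.

What has to happen to these atoms? The drawn reaction is `c1cc[c:1]([O:7]/[CH:6]=[N:4]/C2CC2)cc1>>c1cc[c:1]([N:4](C2CC2)[CH:6]=[O:7])cc1`. C1-N4 forms and C1-O7 breaks, which moves the phenyl ring from oxygen to nitrogen. C6-N4 drops to a single bond and O7-C6 rises to a double bond. The varied group therefore sits on an atom that gains a bond.

What should that group do to the barrier? From the structures one would expect the barrier to depend mostly on how willing the lone pair on N4 would be to push into C1. The forecaster pictured the cyclopropyl group as small and alkyl-like, drawing no density from nitrogen. It reasoned that the 2-fluorophenyl ring would share the lone pair and that the fluorine would pull density away. The forecaster concluded that the cyclopropyl member would have the lower barrier, and it guessed a figure for the gap.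

Read every energy as electronic energy at ωB97M-V/def2-TZVP on geometries from B3LYP-D3(BJ)/def2-SVP in the gas phase unless the sentence names something else, and every barrier as measured from the reactant at its lowest located minimum. Concerning the direction of the effect, the blind forecast that the cyclopropyl member would have the lower barrier does not hold: the barrier in electronic energy above the reactant at its lowest located minimum at ωB97M-V/def2-TZVP//B3LYP-D3(BJ)/def2-SVP in the gas phase for the cyclopropyl member, 45.9 kcal/mol, is higher than that for the 2-fluorophenyl member, 44.5 kcal/mol. The blind forecast of 4.0 kcal/mol for the gap by which the cyclopropyl member would lie below the other, both barriers taken in electronic energy above the reactant at its lowest located minimum at ωB97M-V/def2-TZVP//B3LYP-D3(BJ)/def2-SVP in the gas phase, came out 5.4 kcal/mol too large. In the calculation, the barrier in electronic energy above the reactant at its lowest located minimum at ωB97M-V/def2-TZVP//B3LYP-D3(BJ)/def2-SVP in the gas phase of the cyclopropyl member lies 1.4 kcal/mol above that of the 2-fluorophenyl member.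

What do the two transition states look like at the bonds that end on C1? Bond orders are Wiberg bond orders in the IAO basis, at B3LYP-D3(BJ)/def2-SVP. The two members are about the same in the C1-N4 distance, the C1-O7 distance, the mean share of their change in bond order that the two forming and breaking bonds have made and the synchronicity, all at the transition state. C1-O7 and C1-N4 are about equally far along at the transition state of the 2-fluorophenyl member.

Where on the path does the saddle point lie? The transition state is central in both members.

Where does the step end? Both products carry a formyl group and the phenyl ring on N4, as drawn in `O=CN(c1ccccc1)C1CC1` and `O=CN(c1ccccc1)c1ccccc1F`. For these two, the reaction energy in electronic energy between the reactant and the product, each at its lowest located minimum at ωB97M-V/def2-TZVP//B3LYP-D3(BJ)/def2-SVP in the gas phase for the 2-fluorophenyl member, -16.6 kcal/mol, is higher than that for the cyclopropyl member, -19.4 kcal/mol.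

One question remains: what do the two barriers look like at the other level named above? The barrier in electronic energy above the reactant at its lowest located minimum at B3LYP-D3(BJ)/def2-SVP in the gas phase for the 2-fluorophenyl member, 43.1 kcal/mol, is lower than that for the cyclopropyl member, 46.5 kcal/mol.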